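`CN(C)C(=O)[C:1]1=[CH:5][C@@H:3](C)[O:9][C:4](=O)[CH2:8]1`

Question: how high is the barrier of the step below, and how far does that number differ from level to level?

The drawn ring has six atoms. A dimethylamide group sits on C1 and a methyl group on C3. C1 is doubly bonded to C5, and its other ring neighbour is the methylene carbon C8. C3 carries the ring oxygen O9, and O9 is joined to the carbonyl carbon C4, which closes the ring through C8. The reaction as drawn is `CN(C)C(=O)[C:1]1=[CH:5][C@@H:3](C)[O:9][C:4](=O)[CH2:8]1>>CN(C)C(=O)[C:1](/[CH:5]=[CH:3]/C)=[CH2:8].O=[C:4]=[O:9]`. As drawn, from left to right, this step is a retro-hetero-Diels-Alder loss of carbon dioxide from a 3,6-dihydro-2-pyranone to a diene. Two bonds break, C8-C4 and C3-O9. C8-C1 rises to a double bond, C5-C3 rises to a double bond, O9-C4 rises to a double bond in the carbon dioxide, and C1-C5 drops to a single bond.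

The saddle point and the minima on both sides were optimised at B3LYP-D3(BJ)/def2-SVP, and every other level is a single point on those geometries. What does the geometry's own level say of the saddle point, and what do the other levels say of the same structures? Unless something else is named, an energy here is an electronic energy at B3LYP-D3(BJ)/def2-SVP in the gas phase, and a barrier is counted from the reactant at its lowest located minimum. The geometry's own level gives a 33.1 kcal/mol barrier in electronic energy above the reactant at its lowest located minimum at B3LYP-D3(BJ)/def2-SVP in the gas phase. The first single point comes to a 33.7 kcal/mol barrier in electronic energy above the reactant at its lowest located minimum at B3LYP/6-31G(d)//B3LYP-D3(BJ)/def2-SVP in the gas phase. The second, with the dispersion term and a triple-zeta basis set, yields a 30.2 kcal/mol barrier in electronic energy above the reactant at its lowest located minimum at B3LYP-D3(BJ)/def2-TZVP//B3LYP-D3(BJ)/def2-SVP in the gas phase. The remaining level, with another functional and another basis set, arrives at a 40.4 kcal/mol barrier in electronic energy above the reactant at its lowest located minimum at M06-2X/6-311+G(d,p)//B3LYP-D3(BJ)/def2-SVP in the gas phase.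

What of the two sides of the reaction, the ring on one and the diene with carbon dioxide on the other? The geometry's own level has a reaction energy of 3.2 kcal/mol in electronic energy between the separate, relaxed molecules of the two sides at B3LYP-D3(BJ)/def2-SVP in the gas phase. The first single point has a reaction energy of -0.2 kcal/mol in electronic energy between the separate, relaxed molecules of the two sides at B3LYP/6-31G(d)//B3LYP-D3(BJ)/def2-SVP in the gas phase. The second has a reaction energy of -3.4 kcal/mol in electronic energy between the separate, relaxed molecules of the two sides at B3LYP-D3(BJ)/def2-TZVP//B3LYP-D3(BJ)/def2-SVP in the gas phase. The remaining level has a reaction energy of 3.6 kcal/mol in electronic energy between the separate, relaxed molecules of the two sides at M06-2X/6-311+G(d,p)//B3LYP-D3(BJ)/def2-SVP in the gas phase.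

How large is each shift of the barrier against the geometry's own level? Taking the levels in the same order, in electronic energy in the gas phase, the change from B3LYP-D3(BJ)/def2-SVP to B3LYP/6-31G(d)//B3LYP-D3(BJ)/def2-SVP moves the barrier, counted from the reactant at its lowest located minimum, by 0.6 kcal/mol, which counts as about the same. Next, in electronic energy in the gas phase, the change from B3LYP-D3(BJ)/def2-SVP to B3LYP-D3(BJ)/def2-TZVP//B3LYP-D3(BJ)/def2-SVP lowers the barrier, counted from the reactant at its lowest located minimum, by 2.8 kcal/mol. Finally, in electronic energy in the gas phase, the change from B3LYP-D3(BJ)/def2-SVP to M06-2X/6-311+G(d,p)//B3LYP-D3(BJ)/def2-SVP raises the barrier, counted from the reactant at its lowest located minimum, by 7.3 kcal/mol.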